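`CC[C:4](C(=O)OC)=[N+:1]=[N-:2].OC[C:5]#[CH:8]`

C4 in `CC[C:4](C(=O)OC)=[N+:1]=[N-:2]` stands at the carbon end of a diazo unit, and it also bears an ethyl group and a methyl ester group. N1 is the central nitrogen, bonded to C4, with the formal positive charge. N2 is the terminal nitrogen, with the formal negative charge. The partner is the alkyne `OC[C:5]#[CH:8]`, where a triple bond joins C5 and C8. C5 carries a hydroxymethyl group, and C8 carries only hydrogen.

Which atoms can join? The diazo unit offers its two ends, C4 and N2, and the alkyne offers C5 and C8, which leaves two ways of pairing them. On the path named substituted carbon at nitrogen, C4-C8 forms and N2-C5 forms, giving `CC[C@@:4]1(C(=O)OC)[CH:8]=[C:5](CO)[N:2]=[N:1]1`. Here the carbon with the hydroxymethyl group ends up bonded to nitrogen. On the path named substituted carbon at carbon, C4-C5 forms and N2-C8 forms, giving `CC[C@@:4]1(C(=O)OC)[N:1]=[N:2][CH:8]=[C:5]1CO`. Here that carbon ends up bonded to C4. Each product is a ring of five atoms, with the ethyl and ester groups on one ring carbon.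

What could be said from the structures alone? The forecaster reasoned that C4 would be the nucleophilic end of the diazo unit and N2 the electrophilic end. It thought that the alkyne was essentially unactivated. The filled orbital of the diazo molecule should be largest on C4. The empty orbital of the alkyne should be largest on C8. The forecaster reasoned that the hydroxymethyl group would polarize the triple bond toward the bare end. That pairing would put C4 onto C8 and N2 onto C5. The forecaster argued that the ethyl and ester groups would press against the side chain if C4 bonded to C5. It judged that the hydroxymethyl group would cost little next to the slim nitrogen terminus. The forecaster expected that the substituted carbon at nitrogen path would have the lower barrier. It guessed the size of the gap as well.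

How high are the two barriers? Unless the sentence names something else, read every energy as electronic energy at ωB97M-V/def2-TZVP on geometries from B3LYP-D3(BJ)/def2-SVP in the gas phase and every barrier as measured from the separated molecules. The blind forecast that the substituted carbon at nitrogen path would have the lower barrier holds: the barrier in electronic energy above the separated molecules at ωB97M-V/def2-TZVP//B3LYP-D3(BJ)/def2-SVP in the gas phase on the substituted carbon at nitrogen path, 15.5 kcal/mol, is lower than that on the substituted carbon at carbon path, 16.6 kcal/mol. On the size of the gap, the blind forecast of 2.5 kcal/mol for the gap by which the substituted carbon at nitrogen path would lie below the other, both barriers taken in electronic energy above the separated molecules at ωB97M-V/def2-TZVP//B3LYP-D3(BJ)/def2-SVP in the gas phase, came out 1.4 kcal/mol too large, which counts as a hit. As a single figure from the calculation, the barrier in electronic energy above the separated molecules at ωB97M-V/def2-TZVP//B3LYP-D3(BJ)/def2-SVP in the gas phase of the substituted carbon at carbon path lies 1.1 kcal/mol above that of the substituted carbon at nitrogen path. The substituted carbon at nitrogen path is favoured over the substituted carbon at carbon path, of the paths computed. Repeating the comparison with the energies of the geometry optimisation, the barrier in electronic energy above the separated molecules at B3LYP-D3(BJ)/def2-SVP in the gas phase on the substituted carbon at nitrogen path, 11.2 kcal/mol, is lower than that on the substituted carbon at carbon path, 12.4 kcal/mol. For the two products, the reaction energy in electronic energy between the separate, relaxed molecules of the two sides at ωB97M-V/def2-TZVP//B3LYP-D3(BJ)/def2-SVP in the gas phase on the substituted carbon at nitrogen path, -50.7 kcal/mol, and that on the substituted carbon at carbon path, -51.2 kcal/mol, are about the same.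

What do the two transition states look like? By bond order is meant the Wiberg bond order in the IAO basis, by charge the IAO charge, at B3LYP-D3(BJ)/def2-SVP. In each of them the reacting atoms form a ring of five atoms, and the ester group is s-trans. The transition state is early in both paths. The optimised structure on one path has C4-C8 at 2.18 Å and N2-C5 at 2.32 Å at the transition state of the substituted carbon at nitrogen path. The other path has C4-C5 at 2.28 Å and N2-C8 at 2.18 Å at the transition state of the substituted carbon at carbon path. At the transition state of the substituted carbon at carbon path, C4-C5 and N2-C8 are about equally far along.

Where does the charge sit at these saddle points? On the alkyne carbons, one path carries -0.24 e on C8 at the transition state of the substituted carbon at nitrogen path and -0.07 e on C5. The other path carries -0.24 e on C8 at the transition state of the substituted carbon at carbon path and -0.08 e on C5. At the diazo carbon the two values are 0.00 e on C4 at the transition state of the substituted carbon at nitrogen path and -0.02 e on C4 at the transition state of the substituted carbon at carbon path. At the terminal nitrogen, the charge on N2 at the transition state of the substituted carbon at nitrogen path, -0.10 e, is more negative than that at the transition state of the substituted carbon at carbon path, -0.06 e. Does the charge on N2 at the transition state go along with the barrier in this pair?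

In this pair the lower barrier in electronic energy above the separated molecules at ωB97M-V/def2-TZVP//B3LYP-D3(BJ)/def2-SVP in the gas phase goes with the more negative charge on N2 at the transition state.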